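Student: What exactly is "the barrier" of this step, if one saddle point can be quoted as several different numbers?

Tutor: Let us start with the drawing, `C/[C:2](=[N:4]\C1CC1)[N-:3][N+:5]#[C:8]c1cc(F)cc(F)c1>>C[c:2]1[n:4](C2CC2)[c:8](-c2cc(F)cc(F)c2)[n:5][n:3]1`, and look at what stands around the reacting atoms. C8 carries a phenyl ring with two fluorine atoms and is joined by a triple bond to N5, which bears a formal positive charge. N5 is bonded to N3, which bears a formal negative charge. N3 is bonded to C2, and C2 carries a methyl group and a double bond to N4. N4 carries a cyclopropyl group. So the open chain has C8 at one end and N4 at the other, and these two atoms become bonded: C8-N4 forms. In the same step C2-N4 drops to a single bond, C8-N5 drops from a triple to a double bond and N3-C2 gains double-bond character. The product holds a five-membered ring, with the cyclopropyl group on one of its nitrogen atoms.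

The step drawn here, read from left to right, is a ring closure of an N-imidoyl nitrile imine to a 4H-1,2,4-triazole.

The drawing leaves two questions open. How high does the saddle point stand above the reactant? And does that height move when the energy is taken in another way?

Any height needs a convention. For this answer, energies are given in electronic energy at ωB97M-V/def2-TZVP//B3LYP-D3(BJ)/def2-SVP in the gas phase and a barrier is counted from the reactant at its lowest located minimum, unless something else is named. The saddle point stands at a barrier of 4.2 kcal/mol above the reactant at its lowest located minimum, in electronic energy at ωB97M-V/def2-TZVP//B3LYP-D3(BJ)/def2-SVP in the gas phase.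

Now keep the structures and change only the method that assigns an energy to them. One set of structures, the saddle point and the minima on both sides as optimised at B3LYP-D3(BJ)/def2-SVP, gives a barrier in electronic energy above the reactant at its lowest located minimum in the gas phase of 4.9 kcal/mol at B3LYP-D3(BJ)/def2-SVP, 5.0 kcal/mol at B3LYP-D3(BJ)/def2-TZVP, 5.1 kcal/mol at PBE0-D3(BJ)/def2-TZVP, 5.0 kcal/mol at ωB97X-D/def2-TZVP and 4.2 kcal/mol at ωB97M-V/def2-TZVP.

Each of these values can also be set against the one from the method that produced the geometries. Take them one at a time. To begin with, going from B3LYP-D3(BJ)/def2-SVP to B3LYP-D3(BJ)/def2-TZVP//B3LYP-D3(BJ)/def2-SVP, in electronic energy in the gas phase, moves the barrier, counted from the reactant at its lowest located minimum, by 0.1 kcal/mol: the two values count as about the same. Next, going from B3LYP-D3(BJ)/def2-SVP to PBE0-D3(BJ)/def2-TZVP//B3LYP-D3(BJ)/def2-SVP, in electronic energy in the gas phase, moves the barrier, counted from the reactant at its lowest located minimum, by 0.2 kcal/mol: the two values count as about the same. Then, going from B3LYP-D3(BJ)/def2-SVP to ωB97X-D/def2-TZVP//B3LYP-D3(BJ)/def2-SVP, in electronic energy in the gas phase, moves the barrier, counted from the reactant at its lowest located minimum, by 0.1 kcal/mol: the two values count as about the same.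

What happens to the number when the molecule is surrounded by a continuum? Start with one solvent under two models. With the first model, the barrier, counted from the reactant at its lowest located minimum, moves by 0.1 kcal/mol on the way from the gas phase into a conductor-like polarizable continuum model of acetonitrile, at B3LYP-D3(BJ)/def2-SVP, in electronic energy: the two values count as about the same. With the second, the barrier, counted from the reactant at its lowest located minimum, moves by 0.5 kcal/mol on the way from the gas phase into the SMD (solvation model based on density) continuum model of acetonitrile, at B3LYP-D3(BJ)/def2-SVP, in electronic energy: the two values count as about the same. Now take the other solvent, again under both models. With the first, the barrier, counted from the reactant at its lowest located minimum, moves by 0.1 kcal/mol on the way from the gas phase into a conductor-like polarizable continuum model of toluene, at B3LYP-D3(BJ)/def2-SVP, in electronic energy: the two values count as about the same. With the second, the barrier, counted from the reactant at its lowest located minimum, moves by 0.7 kcal/mol on the way from the gas phase into the SMD (solvation model based on density) continuum model of toluene, at B3LYP-D3(BJ)/def2-SVP, in electronic energy: the two values count as about the same.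

Where does the step lead, once C8-N4 has closed the ring?

The step has a reaction energy that comes to -47.5 kcal/mol between the minima at the two ends of the path, in electronic energy at B3LYP-D3(BJ)/def2-SVP in the gas phase.

It also has a reaction energy that comes to -57.6 kcal/mol between the minima at the two ends of the path, in electronic energy at ωB97M-V/def2-TZVP//B3LYP-D3(BJ)/def2-SVP in the gas phase.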